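`c1coc(/[CH:8]=[CH:7]\[CH2:2][O:3][CH:6]=[CH2:1])c1`

Six atoms make the ring in which the bonds change: C1, C6, O3, C2, C7 and C8. They can all be found in `c1coc(/[CH:8]=[CH:7]\[CH2:2][O:3][CH:6]=[CH2:1])c1`. C8 carries the furan ring and is double-bonded to C7, C7 is joined to C2, C2 and C6 both stand on the ether oxygen O3, and C6 is double-bonded to the end carbon C1. The whole change is `c1coc(/[CH:8]=[CH:7]\[CH2:2][O:3][CH:6]=[CH2:1])c1>>c1coc([C@H:8]([CH2:1][CH:6]=[O:3])[CH:7]=[CH2:2])c1`. What does the drawing settle by itself? C1-C8 forms and O3-C2 breaks. C6-O3 rises to a double bond and C2-C7 rises to a double bond. C1-C6 drops to a single bond and C7-C8 drops to a single bond. In the product, `[CH2:2]=[CH:7][C@@H:8]([CH2:1][CH:6]=[O:3])c1ccco1`, C6 bears O3 as a carbonyl group, and C8 carries the furan ring, C1 and C7.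

The drawing leaves the fork open. The two paths share the starting structure, the product and the list of changing bonds, and they go by different names: boat and chair, the shapes of the six-atom ring at the transition state. What has to be known, then? How far has each bond come at each transition state? How high is each barrier? Do the two transition states differ in anything that can be measured?

Progress needs a yardstick. Bond orders are Wiberg bond orders in the IAO basis and charges are IAO charges, at B3LYP-D3(BJ)/def2-SVP. Take the boat path: which has moved further, the bond that forms or the bond that breaks? O3-C2 is further along than C1-C8 at the boat transition state. The chair path must face the same question. At the chair transition state, O3-C2 is further along than C1-C8. And where on the path do these two saddle points stand? The transition state is central in both paths.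

Now the heights, and a common zero has to come with them. Barriers are counted from the reactant at its lowest located minimum; unless something else is named they are given in electronic energy, in the gas phase, at ωB97M-V/def2-TZVP//B3LYP-D3(BJ)/def2-SVP. A sceptic checks the end points of the two paths as well: the reaction energy in electronic energy between the separate, relaxed molecules of the two sides at ωB97M-V/def2-TZVP//B3LYP-D3(BJ)/def2-SVP in the gas phase on the boat path, -13.4 kcal/mol, and that on the chair path, -13.4 kcal/mol, are about the same. Next come the two barriers. Going from the boat path to the chair path lowers the barrier in electronic energy above the reactant at its lowest located minimum at ωB97M-V/def2-TZVP//B3LYP-D3(BJ)/def2-SVP in the gas phase by 5.2 kcal/mol, from 40.8 kcal/mol to 35.6 kcal/mol. With that gap in hand, the chair path is favoured over the boat path, of the paths computed.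

What sets the two transition states apart? How evenly do the bonds change on each path? The synchronicity at the chair transition state, 0.63, is larger than that at the boat transition state, 0.54. And the share of bond-order change, and the charges on the ring atoms? The two paths are about the same in the mean share of their change in bond order that the two forming and breaking bonds have made, the charge on C1, the charge on O3, the charge on C2 and the charge on C8, all at the transition state.

One check remains: a second reading of both barriers, from the method that produced the geometries. There, the barrier in electronic energy above the reactant at its lowest located minimum at B3LYP-D3(BJ)/def2-SVP in the gas phase on the chair path, 29.2 kcal/mol, is lower than that on the boat path, 33.2 kcal/mol.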